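Student: What happens, bond by bond, when this nitrone meets this alkene?

Tutor: Take it slowly, and start from the reaction as drawn, `CC/[CH:9]=[N+:5](/C)[O-:8].CC[C:1](C)=[CH2:2]>>CC[C@H:9]1[N:5](C)[O:8][C@:1](C)(CC)[CH2:2]1`. Two bonds have to be made: C9-C2 forms, and O8-C1 forms. No bond on the drawing breaks. C9-N5 drops to a single bond, and C2-C1 drops to a single bond.

Now read the labels off the structures. In the left-hand molecule, C9 carries an ethyl group and one hydrogen and is double-bonded to N5. N5 carries a methyl group and the positive formal charge, and it is also bonded to O8, which holds the negative formal charge. That gives a chain of three atoms, C9, N5 and O8, and its two ends are the atoms that take on new partners. In the other molecule, C2 is a methylene end, double-bonded to C1, and C1 carries a methyl group and an ethyl group. Match the ends: C9 finds C2, and O8 finds C1. The product therefore holds a ring of five atoms, running C9, N5, O8, C1, C2 and back to C9, with N5 still bearing its methyl group.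

As drawn, from left to right, this step is a 1,3-dipolar cycloaddition of a nitrone to an alkene.

For the numbers, one word on conventions: the level is B3LYP-D3(BJ)/def2-SVP in the gas phase, the energies are given in electronic energy and a barrier is counted from the complex of the two partners, unless something else is named, and charges are IAO charges and bond orders are Wiberg bond orders in the IAO basis. The reacting atoms form a ring of five atoms at the transition state, and its shape is exo. The path runs in one stage.

Where on the path does the transition state lie? 47% of the stretch of the path in which the bonds change lies before the transition state. How far have the two forming bonds come by then? The two forming bonds have made 37% of their change in bond order at the transition state, on average: by that measure (under 40% early, over 60% late) it is early; where it lies on the way, in per cent of the stretch, is another measure. And how high is the transition state? The calculation gives a 17.3 kcal/mol barrier at B3LYP-D3(BJ)/def2-SVP in the gas phase, in electronic energy, above the complex of the two partners. Beside it stands a 20.6 kcal/mol barrier at ωB97M-V/def2-TZVP//B3LYP-D3(BJ)/def2-SVP in the gas phase, in electronic energy, above the complex of the two partners.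

Now watch C9 and C2, and O8 and C1, the two pairs of atoms that have to join. 51% of the way along the stretch of the path in which the bonds change, the electronic energy at B3LYP-D3(BJ)/def2-SVP in the gas phase lies 17.1 kcal/mol above the complex of the two partners; C9-C2 measures 2.13 Å (bond order 0.46), O8-C1 measures 2.15 Å (0.34). Keep your eye on the same pairs, C9-C2 and O8-C1. 98% of the way along that stretch, the energy lies at -12.9 kcal/mol; C9-C2 measures 1.59 Å (bond order 0.95), O8-C1 measures 1.62 Å (0.82).

The point at 98% of that stretch is not the path's end: its energy stands 8.6 kcal/mol above the minimum at the product end of the path. The step comes out with a -21.5 kcal/mol reaction energy at B3LYP-D3(BJ)/def2-SVP in the gas phase, in electronic energy, between the minima at the two ends of the path.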